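I have a diene and an alkene here: in how many ways can they join, and how high is the barrier on each way?

Good question, and it helps to begin with what every path shares. The diene is `CC/[CH:8]=[CH:1]/[C:3](C)=[CH2:7]` and the alkene is `N#C/[CH:2]=[CH:6]/Cl`. Look at the ends of the diene: C7 is the methylene end, and C8 carries the ethyl group. Now look at the alkene: C2 carries the cyano group, and C6 carries the chlorine. On every path two new carbon-carbon bonds form, one at each end of the diene. At each transition state the reacting atoms form a ring of six atoms. In the same step C3-C1 rises to a double bond, C7-C3 drops to a single bond, C1-C8 drops to a single bond and C6-C2 drops to a single bond.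

Now the fork, which has two parts. One part is which end meets which. On path 3 and path 4, C7-C6 and C8-C2 form. On path 2 and path 1, C7-C2 and C8-C6 form. The other part goes by name: path 3 and path 1 are endo, while path 2 and path 4 are exo. That makes four products: `CC[C@H]1C=C(C)C[C@H](Cl)[C@H]1C#N` from path 3, `CC[C@H]1C=C(C)C[C@H](C#N)[C@H]1Cl` from path 2, `CC[C@@H]1C=C(C)C[C@H](Cl)[C@H]1C#N` from path 4 and `CC[C@@H]1C=C(C)C[C@H](C#N)[C@H]1Cl` from path 1.

You can now ask three things. How far apart are the reacting atoms at each transition state? How high is each barrier? Can any one path be named from those barriers?

Let us take the paths one at a time. The level is ωB97M-V/def2-TZVP//B3LYP-D3(BJ)/def2-SVP in the gas phase and the energies are given in electronic energy, unless something else is named; a barrier is counted from the separated molecules.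

Path 3 is endo, and its optimised structure shows 2.11 Å for C7-C6 and 2.45 Å for C8-C2 at the transition state of path 3. This route comes to a barrier on path 3 of 19.0 kcal/mol in electronic energy above the separated molecules at ωB97M-V/def2-TZVP//B3LYP-D3(BJ)/def2-SVP in the gas phase.

Path 2 joins the ends the other way round, and it is exo, with 2.34 Å for C7-C2 and 2.17 Å for C8-C6 at the transition state of path 2. Here the calculation has a barrier on path 2 of 19.5 kcal/mol in electronic energy above the separated molecules at ωB97M-V/def2-TZVP//B3LYP-D3(BJ)/def2-SVP in the gas phase.

Path 4 pairs C7 with C6 and C8 with C2, exo this time, and shows 2.08 Å for C7-C6 and 2.47 Å for C8-C2 at the transition state of path 4. This route comes to a barrier on path 4 of 18.0 kcal/mol in electronic energy above the separated molecules at ωB97M-V/def2-TZVP//B3LYP-D3(BJ)/def2-SVP in the gas phase.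

Path 1 pairs C7 with C2 and C8 with C6, endo this time, and shows 2.27 Å for C7-C2 and 2.23 Å for C8-C6 at the transition state of path 1. For this route we have a barrier on path 1 of 18.8 kcal/mol in electronic energy above the separated molecules at ωB97M-V/def2-TZVP//B3LYP-D3(BJ)/def2-SVP in the gas phase.

Now set the barriers side by side. The barrier in electronic energy above the separated molecules at ωB97M-V/def2-TZVP//B3LYP-D3(BJ)/def2-SVP in the gas phase of path 1 and that of path 4 lie 0.8 kcal/mol apart, which counts as about the same. Path 4 and path 1 lie too close to name a winner. Turning to path 3, the barrier in electronic energy above the separated molecules at ωB97M-V/def2-TZVP//B3LYP-D3(BJ)/def2-SVP in the gas phase of path 3 and that of path 4 lie 0.9 kcal/mol apart, which counts as about the same. And for path 2, going from path 4 to path 2 raises the barrier in electronic energy above the separated molecules at ωB97M-V/def2-TZVP//B3LYP-D3(BJ)/def2-SVP in the gas phase by 1.5 kcal/mol, from 18.0 kcal/mol to 19.5 kcal/mol. Over the four paths the calculation has a range of 1.5 kcal/mol between the lowest and the highest value of the barrier in electronic energy above the separated molecules at ωB97M-V/def2-TZVP//B3LYP-D3(BJ)/def2-SVP in the gas phase in the series.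

What about the products themselves? In rising order of the reaction energy in electronic energy between the separate, relaxed molecules of the two sides at ωB97M-V/def2-TZVP//B3LYP-D3(BJ)/def2-SVP in the gas phase: path 3, -49.2 kcal/mol, and path 4, -48.9 kcal/mol, and path 1, -48.7 kcal/mol, and path 2, -48.7 kcal/mol, about the same.

What, then, sets the transition states apart? Ask how the two new bonds stand against each other on each path. The bond orders are of Wiberg's kind, in the IAO basis and the charges are IAO charges, at B3LYP-D3(BJ)/def2-SVP. The transition state is early in all four paths. For the pairing of C7 with C6, C7-C6 at the transition state of path 3, 2.11 Å, is shorter than C8-C2, 2.45 Å, and C8-C2 at the transition state of path 4, 2.47 Å, is longer than C7-C6, 2.08 Å. At the transition state of path 4, C7-C6 is further along than C8-C2. For the pairing of C7 with C2, C8-C6 at the transition state of path 2, 2.17 Å, is shorter than C7-C2, 2.34 Å, and C8-C6 at the transition state of path 1, 2.23 Å, is shorter than C7-C2, 2.27 Å. At the transition state of path 1, C8-C6 and C7-C2 are about equally far along.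

One last look, at the two carbons of the alkene. What charges do they carry? Path 4 has C6 with a charge of -0.10 e at the transition state of path 4 and C2 with a charge of -0.24 e. Path 1 has C2 with a charge of -0.19 e at the transition state of path 1 and C6 with a charge of -0.15 e.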